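This case turns on what a reader of structures alone can reach. The forecaster had the drawn molecules, the list of changing bonds, the level and the medium before it; it had no energy, no length and no bond order from the calculation. The reaction it faced is drawn as `[C@]12(CC[C@](CC2)(CC1)[NH2+:4][C@@:3](OC(C)(C)C)(Oc1ccccc1)[O-:1])COc1ccc(-c2nn(C)c3c2cnc(N)n3)cc1F.c1[c:7](=[O:6])[nH:8]ccc1>>C1C[C@]2(CC[C@@]1(CC2)COc1ccc(cc1F)-c1nn(C)c2nc(ncc21)N)[NH:4][C@@:3]([OH:1])(OC(C)(C)C)Oc1ccccc1.[n:8]1[c:7](cccc1)[OH:6]`. The substrate is `C1[C@]2(CC[C@](CC2)(C1)COc1ccc(-c2c3c(n(C)n2)nc(N)nc3)cc1F)[NH2+:4][C@:3](Oc1ccccc1)(OC(C)(C)C)[O-:1]`, and its partner is the pyridone, `c1ccc[c:7]([nH:8]1)=[O:6]`. In the substrate C3 carries O1 with a formal negative charge, a phenoxy group, a tert-butoxy group and N4, and N4 bears a formal positive charge and is bonded to H4. In the pyridone H8 is bonded to N8, and O6 is joined to C7. Two bonds form, O1-H8 and H4-O6, and two break, N4-H4 and N8-H8.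

The step is a proton relay through 2-pyridone that turns a zwitterionic tetrahedral adduct into the neutral one.

The forecaster reasoned that nothing would screen the two charges of the substrate in the gas phase. It judged that an ammonium beside an alkoxide would be very unstable. It pictured the reactant minimum as a shallow well kept together mainly by weak contacts between the partners, and it reasoned that the barrier would reflect that shallowness. The forecaster expected a concerted but asynchronous transfer. H8 should run ahead toward O1, since the full negative charge should pull that proton. H4 should leave N4 only once O6 had gained anionic character. At the transition state H4 should therefore be partly stretched away from N4 and should stand closer to N4 than to O6.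

Behind structures and energies stands OrbMol v2 (a neural network potential). Gas-phase electronic energy is meant, measured from the starting minimum; at the reactant end the molecules lie together as a single complex. The overall change comes to a reaction energy of -0.8 kcal/mol between the minima at either end, the products staying together as one complex. The height of the step comes out as a barrier of 6.0 kcal/mol. The blind forecast of 3.0 kcal/mol for the barrier proved 3.0 kcal/mol too low. The barrier starts from one arrangement and conformer of the partners, and a lower one is not ruled out.

The geometry comes next, beginning with H8 between N8 and O1. The reactant has an N8-H8 distance of 1.05 Å at the reactant end. The saddle point has N8-H8 at 1.38 Å in the transition structure and O1-H8 at 1.13 Å at the saddle. The product has O1-H8 measuring 1.00 Å at the product end of the path.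

Bond orders are Wiberg's, computed with GFN2-xTB. Around H8 the transition state shows an O1-H8 bond order of 0.54 at the saddle and an N8-H8 bond order of 0.32. Around H4 it shows an N4-H4 bond order of 0.65 and an H4-O6 bond order of 0.24. Beside these stand a C3-O1 bond order of 1.11 and an O6-C7 bond order of 1.36.

The remaining question is where H4 stands. The reactant has N4-H4 at 1.05 Å at the reactant end of the path, and the saddle point has an N4-H4 distance of 1.13 Å at the transition state. The guess of 1.20 Å for N4-H4 was 0.07 Å too long. On the pyridone side the product has an H4-O6 length of 1.00 Å at the product end of the path, and the transition state has H4-O6 at 1.43 Å at the saddle. The guess of 1.35 Å for H4-O6 ended up 0.08 Å too short. The potential stands in for ωB97M-V/def2-TZVPD. A correction fitted to DFT on like steps lowered the energy of the saddle point by three tenths of a kcal/mol. Electronic energies hold no zero-point energy, while a hydrogen moves in this step.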